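The question is how high the barrier of the step `C[C:6]#[N+:3][N-:7]c1ccccc1.CO[C:8]#[CH:4]>>CO[c:8]1[n:7](-c2ccccc2)[n:3][c:6](C)[cH:4]1` is, and in which kinds of energy and at which levels that height can be quoted. On the dipole, C6 carries a methyl group and N7 a phenyl group, while N3 stands between them with the formal positive charge and N7 has the formal negative one. On the alkyne, C8 carries a methoxy group and C4 a hydrogen. Two bonds must form, C6-C4 and N7-C8. The product is a five-membered ring.

As drawn, from left to right, this step is a 1,3-dipolar cycloaddition of a nitrile imine to an alkyne.

The forecaster reasoned that the dipole was high in energy and reactive. The methoxy group should polarise the alkyne, with C8 positive and C4 the nucleophilic end. C6 should act as the electrophilic end of the dipole and N7 as its nucleophilic end. The forecaster judged that this pairing would ease the step. For the whole step, the forecaster reasoned that two pi bonds would give way to two new bonds. It also reasoned that the new aromatic ring would outweigh the conjugation lost between the dipole and the phenyl ring.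

Here the level is ωB97M-V/def2-TZVP//B3LYP-D3(BJ)/def2-SVP in the gas phase, energies are told in electronic energy and a barrier is measured from the separated molecules, save where something else is named. The step has a barrier that comes to 6.8 kcal/mol in electronic energy above the separated molecules at ωB97M-V/def2-TZVP//B3LYP-D3(BJ)/def2-SVP in the gas phase. The blind forecast of 12.0 kcal/mol for the barrier in electronic energy above the separated molecules at ωB97M-V/def2-TZVP//B3LYP-D3(BJ)/def2-SVP in the gas phase turned out 5.2 kcal/mol too high.

Zero-point energy comes next, and the step then has a barrier that comes to 7.1 kcal/mol in electronic energy with zero-point energy above the separated molecules at ωB97M-V/def2-TZVP//B3LYP-D3(BJ)/def2-SVP in the gas phase. Enthalpy gives a barrier that comes to 7.0 kcal/mol in enthalpy above the separated molecules at ωB97M-V/def2-TZVP//B3LYP-D3(BJ)/def2-SVP in the gas phase. The free energy of activation is the free-energy difference between the saddle point and the separated molecules, the quantity that enters the rate constant of the step. The calculation arrives at a barrier that comes to 18.8 kcal/mol in free energy (harmonic, 1 atm) above the separated molecules at ωB97M-V/def2-TZVP//B3LYP-D3(BJ)/def2-SVP in the gas phase. With the low modes treated after Grimme, the step has a barrier that comes to 19.8 kcal/mol in free energy (low modes after Grimme, 1 atm) above the separated molecules at ωB97M-V/def2-TZVP//B3LYP-D3(BJ)/def2-SVP in the gas phase. A change of standard state brings a barrier that comes to 17.9 kcal/mol in free energy (low modes after Grimme, 1 M) above the separated molecules at ωB97M-V/def2-TZVP//B3LYP-D3(BJ)/def2-SVP in the gas phase. The harmonic counterpart is a barrier that comes to 16.9 kcal/mol in free energy (harmonic, 1 M) above the separated molecules at ωB97M-V/def2-TZVP//B3LYP-D3(BJ)/def2-SVP in the gas phase.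

The same geometries can be taken to other levels. On the geometries optimised at B3LYP-D3(BJ)/def2-SVP, the saddle point's and those of the minima on both sides, the barrier in electronic energy above the separated molecules in the gas phase comes to 4.0 kcal/mol at B3LYP-D3(BJ)/def2-SVP, 2.9 kcal/mol at B3LYP-D3(BJ)/6-31G(d), 9.0 kcal/mol at M06-2X/def2-TZVP, 6.9 kcal/mol at ωB97X-D/def2-SVP and 6.8 kcal/mol at ωB97M-V/def2-TZVP. The first comparison keeps the functional and changes the basis set: set against B3LYP-D3(BJ)/def2-SVP, B3LYP-D3(BJ)/6-31G(d)//B3LYP-D3(BJ)/def2-SVP lowers the barrier, counted from the separated molecules, by 1.1 kcal/mol; both barriers are in electronic energy in the gas phase. The next changes functional and basis set: set against B3LYP-D3(BJ)/def2-SVP, M06-2X/def2-TZVP//B3LYP-D3(BJ)/def2-SVP raises the barrier, counted from the separated molecules, by 5.0 kcal/mol; both barriers are in electronic energy in the gas phase. The third keeps the basis set and changes the functional: set against B3LYP-D3(BJ)/def2-SVP, ωB97X-D/def2-SVP//B3LYP-D3(BJ)/def2-SVP raises the barrier, counted from the separated molecules, by 2.9 kcal/mol; both barriers are in electronic energy in the gas phase.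

Continuum media come last. The barrier, counted from the separated molecules, rises by 1.4 kcal/mol on the way from the gas phase into a conductor-like polarizable continuum model of acetonitrile, at B3LYP-D3(BJ)/def2-SVP, in electronic energy. Next, the barrier, counted from the separated molecules, moves by 0.9 kcal/mol on the way from the gas phase into the SMD (solvation model based on density) continuum model of acetonitrile, at B3LYP-D3(BJ)/def2-SVP, in electronic energy: the two values count as about the same. Then the barrier, counted from the separated molecules, moves by 0.8 kcal/mol on the way from the gas phase into a conductor-like polarizable continuum model of toluene, at B3LYP-D3(BJ)/def2-SVP, in electronic energy: the two values count as about the same. Lastly, the barrier, counted from the separated molecules, moves by 0.6 kcal/mol on the way from the gas phase into the SMD (solvation model based on density) continuum model of toluene, at B3LYP-D3(BJ)/def2-SVP, in electronic energy: the two values count as about the same.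

The step leads on to the ring. The path ends at a reaction energy of -111.6 kcal/mol in electronic energy between the minima at the two ends of the path at ωB97M-V/def2-TZVP//B3LYP-D3(BJ)/def2-SVP in the gas phase. The geometry's own level has a reaction energy of -107.6 kcal/mol in electronic energy between the minima at the two ends of the path at B3LYP-D3(BJ)/def2-SVP in the gas phase. The separated molecules show a reaction energy of -116.8 kcal/mol in electronic energy between the separate, relaxed molecules of the two sides at ωB97M-V/def2-TZVP//B3LYP-D3(BJ)/def2-SVP in the gas phase. As for the energy of the whole step, the blind forecast of -75.0 kcal/mol for the reaction energy in electronic energy between the separate, relaxed molecules of the two sides at ωB97M-V/def2-TZVP//B3LYP-D3(BJ)/def2-SVP in the gas phase turned out 41.8 kcal/mol too high.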